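Structures first, then. I write the step down as drawn: `O=S(=O)(c1ccccc1)[CH:1]=[N+:9]=[N-:5].C/[CH:3]=[CH:2]\C=O>>C[C@@H:3]1[C@H:1](S(=O)(=O)c2ccccc2)[N:9]=[N:5][C@@H:2]1C=O`. I read the left side. C1 carries one hydrogen and the phenylsulfonyl group, and it is joined to N9. N9 carries the formal plus charge. N5 stands at the end of the chain and carries the formal minus charge. On the other partner, C3 carries a methyl group and C2 carries the aldehyde group. C3 and C2 are joined by a double bond.

The step drawn here, read from left to right, is a 1,3-dipolar cycloaddition of a diazo compound to an alkene.

Now the bonds. C1-C3 forms. N5-C2 forms. C1-N9 drops to a single bond. C3-C2 drops to a single bond. The ring drawn on the right has five atoms: C1, N9, N5, C2 and C3. The phenylsulfonyl group stays on C1, the aldehyde group stays on C2 and the methyl group stays on C3. The formal charges on N9 and N5 are gone on the right. N9 and N5 are joined by a double bond there. Each of C1, C2 and C3 is a stereocentre in the drawn product.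

I commit to that reading and walk the path from the reactant end. Every energy below needs a footing. What follows is electronic energy at B3LYP-D3(BJ)/def2-SVP in the gas phase wherever nothing else is named, with each barrier counted from the complex of the two partners. The bond orders are of Wiberg's kind, in the IAO basis.

Where does the transition state lie? The transition state lies at 38% of the stretch of the path in which the bonds change. How far have the bond changes come there? Judged by how far the bond changes have come, the transition state is early.

At the transition state the aldehyde group is s-cis: its oxygen stands on the same side of its bond to C2 as the double bond C3-C2. The reacting atoms there form a ring of five atoms. I turn to C1-C3 and N5-C2 at that point. 38% into the stretch of the path in which the bonds change, the electronic energy at B3LYP-D3(BJ)/def2-SVP in the gas phase stands at 16.2 kcal/mol above the complex of the two partners; C1-C3 is 2.16 Å long (bond order 0.41), N5-C2 is 2.38 Å long (0.24).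

How high is the barrier? The calculation gives a barrier in electronic energy above the complex of the two partners at B3LYP-D3(BJ)/def2-SVP in the gas phase that comes to 16.2 kcal/mol. Right beside it stands a barrier in electronic energy above the complex of the two partners at ωB97M-V/def2-TZVP//B3LYP-D3(BJ)/def2-SVP in the gas phase that comes to 20.8 kcal/mol. The path runs in one stage.

Then I look at C1-C3 and N5-C2 once more. 75% into the stretch of the path in which the bonds change, the electronic energy at B3LYP-D3(BJ)/def2-SVP in the gas phase stands at 1.2 kcal/mol below the complex of the two partners; C1-C3 is 1.66 Å long (bond order 0.89), N5-C2 is 1.99 Å long (0.64).

At 75% of that stretch the path is not yet at its end: the energy there lies 20.4 kcal/mol above the minimum at the product end of the path. The whole step has a -21.6 kcal/mol reaction energy in electronic energy between the minima at the two ends of the path at B3LYP-D3(BJ)/def2-SVP in the gas phase.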